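The ring to look at has five atoms, each with its label in this drawing: `Br[C:4]#[N+:2][O-:9].C[C:1](c1ncco1)=[S:7]>>C[C@:1]1(c2ncco2)[O:9][N:2]=[C:4](Br)[S:7]1`. Three of them, C4, N2 and O9, belong to the smaller molecule, a nitrile oxide. Its C4 bears a bromine atom and is triply bonded to N2, N2 carries a formal plus charge, and O9, bonded to N2, carries a formal minus charge. The other two, C1 and S7, are the carbon and sulfur of the double bond in a thioketone. C1 bears a methyl group and an oxazole ring, attached through the ring carbon that stands between the ring's nitrogen and oxygen. S7 bears no other group. Two bonds form as the molecules join: the new bond C4-S7 ties the sulfur to the carbon of the nitrile oxide, and the new bond O9-C1 ties the thioketone carbon to the oxygen. S7-C1 drops to a single bond, and C4-N2 goes from a triple to a double bond. The product has a new neutral ring of five atoms, and C1 is now a saturated carbon bearing both O9 and S7.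

The numbers of 34 reactions of our own computing, each, as drawn, a 1,3-dipolar cycloaddition of a nitrile oxide to a thiocarbonyl group, stand together on a card (a summary in numbers, counted over reactions of one class) of this reaction's class; these reactions all pair a nitrile oxide with a thioaldehyde whose thioformyl group stands on a saturated carbon or an aromatic ring, or a thioketone; they have 11 to 21 non-hydrogen atoms in all. The level is ωB97M-V/def2-TZVP//B3LYP-D3(BJ)/def2-SVP in the gas phase, the energies are electronic, and a barrier counts from the separated molecules. With 3.5 kcal/mol as their median, eight of ten of the card's barriers fall between 1.7 kcal/mol and 5.5 kcal/mol. How far the median of the others carries as an estimate, the members show: left out in turn and given it, they are missed by 1.2 kcal/mol on the mean; for 79% of them it lies within two kcal/mol. Without this reaction in the count the card's median, its estimate, is 3.5 kcal/mol. 4.2 kcal/mol is the barrier from this reaction's own calculation. Of the card's barriers eight in ten fill a range, and this one lies inside it. The estimate came out 0.7 kcal/mol too low, a miss smaller than the card's mean error of 1.2 kcal/mol. At the saddle point, C4-S7 spans 2.35 Å to 2.49 Å over the card's middle eight tenths, is estimated at 2.43 Å and calculated at 2.43 Å; O9-C1 spans 2.34 Å to 2.57 Å over the card's middle eight tenths, is estimated at 2.47 Å and calculated at 2.56 Å.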